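`C[C:9]#[CH:6].c1coc([S:3][OH:5])c1`

A: When the alkyne meets the sulfenic acid, what has to happen for the vinyl sulfoxide to appear, and what does the path look like on the way there?

B: Let us begin with the bonds that have to be made and broken. C6-H5 and C9-S3 form, and O5-H5 breaks, in the reaction `C[C:9]#[CH:6].c1coc([S:3][OH:5])c1>>C[C:9](=[CH2:6])[S@:3](c1ccco1)=[O:5]`. Take the two partners one at a time. In the alkyne, C6 is the terminal carbon with its own hydrogen, and C9 carries the methyl group. The other partner has a five-membered ring with one ring oxygen. S3 is bonded to a ring carbon and to O5, and O5 holds H5. Reading across the arrow, H5 moves from O5 to C6, and S3 becomes attached to C9. C6-C9 is drawn triple on the left and double on the right, and S3-O5 is drawn single on the left and double on the right.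

The step drawn here, read from left to right, is a syn addition of a sulfenic acid to an alkyne over five centres, giving the vinyl sulfoxide.

For the numbers to come, energies are given in electronic energy at B3LYP-D3(BJ)/def2-SVP in the gas phase and a barrier is counted from the complex of the two partners, unless something else is named. Likewise, by bond order is meant the Wiberg bond order in the IAO basis, by charge the IAO charge.

Keep your eye on H5, which has to leave O5, and on S3, which has to reach C9. Once 4% of the stretch of the path in which the bonds change lies behind, the electronic energy at B3LYP-D3(BJ)/def2-SVP in the gas phase has come to 8.9 kcal/mol above the complex of the two partners; C6-H5 measures 1.83 Å (bond order 0.08), C9-S3 measures 2.79 Å (0.05), O5-H5 measures 0.99 Å (0.77).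

Where does the transition state lie? The transition state comes at 45% of the stretch of the path in which the bonds change.

How high does it stand? The climb to it comes to a 19.8 kcal/mol barrier at B3LYP-D3(BJ)/def2-SVP in the gas phase, in electronic energy, above the complex of the two partners. Beside that stands a 24.1 kcal/mol barrier at ωB97M-V/def2-TZVP//B3LYP-D3(BJ)/def2-SVP in the gas phase, in electronic energy, above the complex of the two partners.

Is this transition state early, central or late? Early or late is judged here by the bond orders: on average the three forming and breaking bonds have come 42% of their way at the transition state (early under 40%, late over 60%), which makes it central; the place on the way, in per cent of the stretch, is a second measure.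

And the hydrogen in transit: do O5-H5 and C6-H5 change one after the other, or as a pair? Along the path O5-H5 and C6-H5 change together.

Where does each of the three bonds reach the midpoint of its change? O5-H5 reaches half of its change at 46% of the stretch of the path in which the bonds change, C6-H5 reaches half of its change at 47% of that stretch, and C9-S3 reaches half of its change at 51% of that stretch.

And how do C6-H5 and C9-S3 stand relative to each other at the transition state? C6-H5 and C9-S3 are about equally far along at the transition state. The path has a single stage.

Now look once more at C9-S3 and O5-H5. Once 99% of the stretch of the path in which the bonds change lies behind, the electronic energy at B3LYP-D3(BJ)/def2-SVP in the gas phase has come to 6.5 kcal/mol below the complex of the two partners; C6-H5 measures 1.10 Å (bond order 0.90), C9-S3 measures 2.00 Å (0.74), O5-H5 measures 2.02 Å (0.04).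

Note that the point at 99% of that stretch is not the path's end: its energy stands 4.6 kcal/mol above the minimum at the product end of the path. The whole step has a -11.1 kcal/mol reaction energy at B3LYP-D3(BJ)/def2-SVP in the gas phase, in electronic energy, between the minima at the two ends of the path.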